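`[RhH2+:3]<-1<-2(<-[CH:7](=[CH2:1]2)CCCC(=O)c2c(O)cc(oc2=[O:4])C)(<-[P:8](CC[P:5]1(C)C)(C)C)<-[OH:6]C`

You asked what happens on the metal here, and the answer starts with what stays: Rh3 keeps P5, P8, the methanol and its unnamed hydrogen on both sides of the step, and the pyrone at the end of the chain sits unchanged. Here is the step: `[RhH2+:3]<-1<-2(<-[CH:7](=[CH2:1]2)CCCC(=O)c2c(O)cc(oc2=[O:4])C)(<-[P:8](CC[P:5]1(C)C)(C)C)<-[OH:6]C>>[RhH+:3]<-1(<-[OH:6]C)([C@H:7]([CH3:1])CCCC(c2c(O)cc(C)oc2=[O:4])=O)<-[P:5](C)(CC[P:8]1(C)C)C`. The step is an insertion of an alkene into one rhodium-hydrogen bond of a cationic dihydride. In the starting complex Rh3 carries bis(dimethylphosphino)ethane and methanol. A neural network potential named OrbMol v2 gave the energies and geometries. The whole holds a single positive charge in all, with no counterion. At the start the alkene is already lined up with the bond from Rh3 to H3. C1-H3 forms, and Rh3-H3 and Rh3-C1 pass into an agostic contact. It is not drawn, but at the end H3 and C1 are still held by Rh3, an agostic contact.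

The forecaster saw a note on the starting form, the drawing and the kind of step, and no number. It took the cationic metal to be electrophilic enough to hold the alkene, while the electron-rich diphosphine kept the hydrides hydridic. With H3 already in place, it pictured a short four-centre slide of H3 from Rh3 onto C1, with C7 tightening onto the metal. It treated methanol as a weak, labile ligand that could relax as the alkene left its side-on position, and it thought the remaining hydride unsettled whatever sat opposite, favouring a quick change. It added a small cost for the secondary alkyl at C7 and for possible contacts between the pyrone and the cation in the starting form. Judging such insertions facile, it settled on a low barrier and an early to middling saddle point, with H3 still firmly on the metal as it bridged to C1.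

Now the calculation. One arrangement of the ligands was computed. OrbMol v2 approximates ωB97M-V/def2-TZVPD, and a small network taught at this level on like steps corrected its electronic energies. The electronic energies contain no zero-point energy, and a hydrogen moves in this step. Barriers count from the starting form, in gas-phase electronic energy. This step carries a barrier of 5.2 kcal/mol. The barrier rests on one initial conformer. For the barrier the forecast was 7.0 kcal/mol, 1.8 kcal/mol too high. The end minus the start is 0.9 kcal/mol, too little to call one the lower.

Follow the migrating hydrogen first. Rh3-H3 is 1.57 Å in the starting form, 1.62 Å at the top of the barrier and 1.83 Å in the final form. On Rh3-H3 in the transition state the forecaster named 1.68 Å, which is 0.06 Å too long. In the starting form Rh3-C1 is 2.26 Å, at the top of the barrier 2.24 Å, in the final form 2.31 Å. In the final form C1-H3 is 1.19 Å. The saddle-point length of C1-H3 is left out, as the method fixes it less well. Then take the carbon frame. C7-C1 moves from 1.37 Å through 1.43 Å at the top of the barrier to 1.50 Å. Rh3-C7 passes from 2.15 Å at the top of the barrier to 2.07 Å in the final form. The phosphorus atoms come next. At the top of the barrier Rh3-P8 reads 2.32 Å; it is 2.37 Å in the starting form and 2.23 Å in the final form. In the starting form Rh3-P5 is 2.25 Å, at the top of the barrier 2.30 Å, in the final form 2.35 Å. Last, look from the methanol to the pyrone. H6···O4 moves from 1.8 Å through 1.7 Å at the top of the barrier to 1.7 Å.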